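`[CH:5]#[N+:8][NH-:9].COc1cccc(C[C:4]#[CH:3])c1`

You have two bonds to make here, C5-C4 and N9-C3; look for them in the reaction as drawn: `[CH:5]#[N+:8][NH-:9].COc1cccc(C[C:4]#[CH:3])c1>>COc1cccc(C[c:4]2[cH:5][n:8][nH:9][cH:3]2)c1`. As drawn, from left to right, this step is a 1,3-dipolar cycloaddition of a nitrile imine to an alkyne. What is the left-hand partner? It is a chain of three atoms: C5 carries one hydrogen and a triple bond to N8, N8 carries the formal positive charge, and N9 carries one hydrogen and the formal negative charge. And the other molecule? It is an alkyne whose triple bond runs between C3 and C4. C3 carries one hydrogen. C4 carries a methylene group, and that methylene links it to a benzene ring with a methoxy group in the meta position. Does anything break outright? Nothing does: C5-N8 and C4-C3 are triple bonds on the left and ring bonds on the right. The product is a five-membered ring, a pyrazole, running C4, C5, N8, N9, C3, and the methylene group stands on C4. It carries no formal charge. Each barrier stands above the separated molecules; every structure stays as optimised in the gas phase; a solvent model changes the energy alone; barriers are told in electronic energy, at B3LYP-D3(BJ)/def2-SVP. The barrier of this step is 5.4 kcal/mol in the gas phase, 7.1 kcal/mol in a conductor-like polarizable continuum model of toluene, and the shift is +1.7 kcal/mol. In the class as counted, 341 steps, the same change of medium shifts the barrier by +1.2 kcal/mol in the median, and by +0.8 kcal/mol to +1.7 kcal/mol in eight of ten; this step, itself counted, lies at the upper edge of that span. Should a further step of the class come up, add 1.2 kcal/mol to the value in the gas phase, and the result estimates that step's barrier in the conductor-like model of toluene, plus or minus 0.5 kcal/mol (so far does the span reach from its median); such a margin leaves the continuum model's own error aside. Taking this step as the case, 5.4 kcal/mol plus 1.2 kcal/mol is 6.6 kcal/mol; the barrier computed in the conductor-like model of toluene is 7.1 kcal/mol, and that leaves 0.5 kcal/mol, inside the margin; had nothing been added, 1.7 kcal/mol would lie between the two.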